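The drawn reaction is `c1c(N2C[C@@H](OC2=O)CNC(C)=O)ccc(N2CCN(C(=O)[C:3](/[CH:7]=[CH:9]/c3occc3)=[O:2])CC2)c1F.C[S-:5]>>c1c([C@@H:9](/[CH:7]=[C:3](/[O-:2])C(=O)N2CCN(c3c(cc(N4C[C@H](CNC(C)=O)OC4=O)cc3)F)CC2)[S:5]C)occ1`. The substrate carries a furan ring on C9, and C9 is double-bonded to C7. C7 is bonded to C3, a ketone carbon bearing O2, and C3 is bonded to an amide carbonyl carbon. The methanethiolate bears its negative charge on S5. In the product C9-S5 forms, C3-C7 turns into a double bond, C7-C9 becomes a single bond, C3-O2 turns into a single bond, and the negative charge stands on O2. The reaction is a conjugate addition of a thiolate to an unsaturated carbonyl compound.

The forecaster was shown the structures, the changing bonds, the method and the questions, and no number. The forecaster reasoned that the soft sulfur anion should attack C9 and push charge through C7 and C3 onto O2. It argued that the amide carbonyl beside C3 should make the acceptor unusually strong and help stabilise the developing enolate charge. The forecaster thought that the furan ring should work slightly against the reaction, since its conjugation with the alkene would be lost. In the gas phase the thiolate should be a bare, high-energy anion. The forecaster assumed that contacts with polarised hydrogens of the substrate would stabilise its charge in the reactants, so the barrier should stay above zero. Charge transfer from sulfur to the delocalised enolate should make the step exothermic or close to it, and the transition state should be early. The forecaster judged that the main costs would be twisting the partners into the attack geometry and pyramidalising C9. The forecaster concluded that the forming carbon-sulfur bond would be long at the transition state, well beyond its final length.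

The neural network potential OrbMol v2 yielded both energies and geometries. The potential mimics ωB97M-V with def2-TZVPD. A small network trained on related steps at the potential's target DFT level corrected geometries and energies alike. Throughout, numbers mean gas-phase electronic energy, measured from the partners' complex. The first question is the height of the step. The calculation yields an activation barrier of 8.4 kcal/mol. The blind guess of 4.5 kcal/mol for the barrier came out 3.9 kcal/mol too low. The energy balance of the step comes out as a reaction energy of -7.5 kcal/mol between the two end minima. The barrier counts from a single conformer and arrangement of the partners, and a lower one may exist.

Next come charges and bonds, and Wiberg bond orders and charges come from GFN2-xTB. The substrate has taken up electron density at the saddle point, and the methanethiolate has given up electron density at the saddle point. The computed saddle point has C9-S5 with a bond order of 0.28 at the saddle point and C7-C9 with a bond order of 1.50. On the oxygen side of the chain stand C3-C7 with a bond order of 1.24 and C3-O2 with a bond order of 1.61.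

The remaining question is the distance between sulfur and carbon. The product has C9-S5 measuring 1.86 Å at the end of the path. The optimised structure of the saddle point has C9-S5 measuring 2.61 Å at the saddle point. The forecast of 2.50 Å for C9-S5 proved 0.11 Å too short. The saddle point lies below the separated partners.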